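Start with what you can read off the drawing: `CO/[C:6](=[CH:4]/[CH:5]=[N:3]/C)[CH3:8]>>CO[C:6](/[CH:4]=[CH:5]\[NH:3]C)=[CH2:8]`. Which groups sit on the reacting atoms? C8 is a methyl carbon on C6, and C6 also bears a methoxy group. C6 is double-bonded to C4, C4 is joined to C5, and C5 is double-bonded to N3, which carries a methyl group of its own.

As drawn, from left to right, this step is a [1,5] sigmatropic shift of hydrogen from a methyl group, cis to the imine carbon and facing the lone pair of nitrogen, to the nitrogen of a 1-azadiene, giving a dienamine.

Which bonds have to change? In the drawing, the H8-C8 bond breaks and the H8-N3 bond forms. C8-C6 rises to a double bond and C6-C4 drops to a single bond. C4-C5 rises to a double bond and C5-N3 drops to a single bond.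

How high would you put the climb from the structures alone? The forecaster reasoned that the cost of breaking a carbon-hydrogen bond would keep the barrier up. The forecaster argued that the electronegative nitrogen would polarize the transition state and lower the cost compared with a hydrogen going to carbon. The methoxy group on C6 should also help by stabilizing positive character developing at C6.

And what would the whole step cost? The forecaster reasoned that an imine should lie below its enamine tautomer. A terminal methylene was thought to be a poorer alkene than the internal trisubstituted one it replaces. The forecaster mistook the amino and methoxy groups in the product, which are both π donors, for a push-pull pair, and expected their conjugation to pay back part of that cost. The product should still lie above the reactant.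

Now for the energies: here the level is ωB97M-V/def2-TZVP//B3LYP-D3(BJ)/def2-SVP in the gas phase, energies are told in electronic energy and a barrier is measured from the reactant at its lowest located minimum, save where something else is named. The calculation finds a barrier that comes to 30.2 kcal/mol above the reactant at its lowest located minimum, in electronic energy at ωB97M-V/def2-TZVP//B3LYP-D3(BJ)/def2-SVP in the gas phase. The blind forecast of 33.0 kcal/mol for the barrier in electronic energy above the reactant at its lowest located minimum at ωB97M-V/def2-TZVP//B3LYP-D3(BJ)/def2-SVP in the gas phase was 2.8 kcal/mol too high.

From where is the climb counted? You have a second starting point here: the same saddle point has a barrier that comes to 28.9 kcal/mol above the minimum at the reactant end of the path, in electronic energy at ωB97M-V/def2-TZVP//B3LYP-D3(BJ)/def2-SVP in the gas phase.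

Now keep the structures and change the method. Level after level on the same structures (the saddle point and the minima on both sides, from B3LYP-D3(BJ)/def2-SVP), the barrier in electronic energy above the reactant at its lowest located minimum in the gas phase reads 25.8 kcal/mol at B3LYP-D3(BJ)/def2-SVP, 29.7 kcal/mol at M06-2X/6-311+G(d,p), 24.0 kcal/mol at PBE0-D3(BJ)/def2-SVP, 29.8 kcal/mol at ωB97X-D/def2-TZVP and 30.2 kcal/mol at ωB97M-V/def2-TZVP. How far does each method move from the level that made the geometries? Set against B3LYP-D3(BJ)/def2-SVP, M06-2X/6-311+G(d,p)//B3LYP-D3(BJ)/def2-SVP raises the barrier, counted from the reactant at its lowest located minimum, by 3.9 kcal/mol; both barriers are in electronic energy in the gas phase. Next in turn, set against B3LYP-D3(BJ)/def2-SVP, ωB97X-D/def2-TZVP//B3LYP-D3(BJ)/def2-SVP raises the barrier, counted from the reactant at its lowest located minimum, by 4.0 kcal/mol; both barriers are in electronic energy in the gas phase. Finally, set against B3LYP-D3(BJ)/def2-SVP, PBE0-D3(BJ)/def2-SVP//B3LYP-D3(BJ)/def2-SVP lowers the barrier, counted from the reactant at its lowest located minimum, by 1.8 kcal/mol; both barriers are in electronic energy in the gas phase.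

Where does the step lead? The path closes with an 8.4 kcal/mol reaction energy between the minima at the two ends of the path, in electronic energy at ωB97M-V/def2-TZVP//B3LYP-D3(BJ)/def2-SVP in the gas phase. A second method assigns an 8.2 kcal/mol reaction energy between the minima at the two ends of the path, in electronic energy at B3LYP-D3(BJ)/def2-SVP in the gas phase. Last comes a 4.8 kcal/mol reaction energy between the reactant and the product, each at its lowest located minimum, in electronic energy at ωB97M-V/def2-TZVP//B3LYP-D3(BJ)/def2-SVP in the gas phase. The blind forecast of 4.0 kcal/mol for the reaction energy in electronic energy between the reactant and the product, each at its lowest located minimum at ωB97M-V/def2-TZVP//B3LYP-D3(BJ)/def2-SVP in the gas phase was 0.8 kcal/mol too low, which counts as a hit.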